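The forecaster thought first about which end of each molecule should meet which. Before following that thought, what does the drawing itself settle? The step as drawn is `C/[N:9]=[N+:4](\C)[N-:1]C.C[Se][CH:5]=[CH2:7]>>C[Se][C@H:5]1[N:1](C)[N:4](C)[N:9](C)[CH2:7]1`. As drawn, from left to right, this step is a 1,3-dipolar cycloaddition of an azimine to an alkene. Partner A is `C/[N:9]=[N+:4](\C)[N-:1]C`, which bears N1, N4 and N9, and partner B is `[CH2:7]=[CH:5][Se]C`, which bears C5 and C7.

Partner A is a chain of three nitrogens, each with a methyl group. N1 carries the formal negative charge, N4 carries the formal positive charge, and N4 is double-bonded to N9. Partner B has a double bond between C5 and C7. C5 also bears the methylseleno group, and C7 is a methylene end. Two bonds form, N9-C7 and N1-C5, and they close a ring of five atoms: N1, N4, N9, C7 and C5. N9-N4 drops to a single bond, and C7-C5 drops to a single bond. That much can be read off the drawing. Everything beyond it has to be argued.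

The forecaster reasoned that N1 would be the nucleophilic end of the dipole. It reasoned that N9 would be the electrophilic end. The selenium lone pair was thought to push electron density toward C7. That push should leave C5 comparatively poor in electrons. The forecaster concluded that each new pairing would match nucleophile to electrophile. The forecaster expected the bond at the substituted carbon, N1-C5, to be marginally the longer of the two. It expected both lengths to lie in the range of partly formed carbon-nitrogen bonds. What of the cost? To the forecaster, both partners looked electron-rich, so the frontier-orbital match should be less than ideal. The forecaster argued that organising the complex into a tight structure would add an entropy cost. The forecaster judged that both points would push the barrier up. The forecaster judged that the transition state would be central.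

Each of these claims needs a number. The frontier orbitals of the separate partners can be examined at once. For partner A the calculation places the HOMO of partner A at -5.3 eV at B3LYP-D3(BJ)/def2-SVP and the LUMO of partner A at -0.7 eV at B3LYP-D3(BJ)/def2-SVP. Partner B has the HOMO of partner B at -5.7 eV at B3LYP-D3(BJ)/def2-SVP and the LUMO of partner B at 0.2 eV at B3LYP-D3(BJ)/def2-SVP. Which pairing of orbitals has the narrower gap? The gap from the HOMO of partner B to the LUMO of partner A at B3LYP-D3(BJ)/def2-SVP, 5.0 eV, is smaller than the gap from the HOMO of partner A to the LUMO of partner B at B3LYP-D3(BJ)/def2-SVP, 5.5 eV.

How high is the climb? Any figure needs its terms stated, and here the level is ωB97X-D/def2-TZVP//B3LYP-D3(BJ)/def2-SVP in the gas phase and the energies are given in free energy (harmonic, 1 atm), unless something else is named; a barrier is counted from the complex of the two partners. The computed path has a barrier in free energy (harmonic, 1 atm) above the complex of the two partners at ωB97X-D/def2-TZVP//B3LYP-D3(BJ)/def2-SVP in the gas phase that comes to 24.2 kcal/mol. The blind forecast of 22.0 kcal/mol for the barrier in free energy (harmonic, 1 atm) above the complex of the two partners at ωB97X-D/def2-TZVP//B3LYP-D3(BJ)/def2-SVP in the gas phase lies 2.2 kcal/mol under the calculated value. What is the balance across the whole path? The two ends differ by a reaction energy of -23.4 kcal/mol in free energy (harmonic, 1 atm) between the minima at the two ends of the path at ωB97X-D/def2-TZVP//B3LYP-D3(BJ)/def2-SVP in the gas phase.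

Now the geometry of the saddle point, where the reacting atoms form a ring of five atoms in the exo arrangement. How far apart are the atoms of each new bond? The optimised structure has N9-C7 at 2.11 Å at the transition state. The forecast of 2.20 Å for N9-C7 is 0.09 Å longer than the calculated value and counts as a hit. At the other end of the ring stands N1-C5 at 2.18 Å. The forecast of 2.28 Å for N1-C5 is 0.10 Å longer than the calculated value and counts as a hit. Setting the pair side by side, N1-C5 at the transition state, 2.18 Å, is longer than N9-C7, 2.11 Å. A scale for these distances comes from the end of the path, with N9-C7 at 1.46 Å at the product end of the path and N1-C5 at 1.45 Å.

A distance is one measure of a bond, and bond order is another. By bond order is meant the Wiberg bond order in the IAO basis, by charge the IAO charge, at B3LYP-D3(BJ)/def2-SVP. The two new contacts show a bond order of 0.40 for N9-C7 at the transition state and a bond order of 0.35 for N1-C5. The bond order of N9-C7 at the transition state, 0.40, and that of N1-C5, 0.35, are about the same. What of the bonds inside the partners? The saddle point has a bond order of 1.27 for N9-N4 at the transition state, a bond order of 1.51 for C7-C5 and a bond order of 1.29 for N4-N1. Has charge crossed between the partners by this point? Partner A has given up 0.03 e of charge at the transition state, and partner B has taken up 0.03 e of charge at the transition state.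

One question remains: how the changes are spread along the path, and where the saddle point falls on it. Along the path the bonds change in one stage. At the transition state, N9-C7 and N1-C5 are about equally far along. N9-C7 has covered 40% of the way to its product bond order at the transition state, and N1-C5 has covered 35% of the way to its product bond order. The two forming bonds have made 37% of their change in bond order on average. The blind forecast that the transition state would be central does not hold: this is an early transition state.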